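Before any calculation, the forecaster had the drawn structures, the list of bonds that change, the level and the medium; no computed energy, length or charge was open to it. The drawn step is `CN(C)C(=O)c1ccc[n:7]c1.C#C[CH2:1][Br:8]>>C#C[CH2:1][n+:7]1cccc(C(=O)N(C)C)c1.[Br-:8]`. The step drawn here, read from left to right, is a Menshutkin-type alkylation of an azine at nitrogen by an alkyl halide. Partner A is `CN(C)C(=O)c1ccc[n:7]c1`, which bears N7, and partner B is `C#C[CH2:1][Br:8]`, which bears C1 and Br8. Partner A has a six-membered ring with N7 in it, and the ring carbon bearing the dimethylamide group is separated from N7 by one ring carbon. In partner B, C1 carries Br8 on one side and the carbon-carbon triple bond on the other. In the product, N7 is joined to C1 and has a positive formal charge, while Br8 stands alone as bromide with a negative formal charge. N7-C1 forms and C1-Br8 breaks.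

The forecaster reasoned that the dimethylamide group would draw electron density from the ring and make N7 somewhat less nucleophilic. The alkyne next to C1 should stabilise the arrangement around C1 through conjugation. The forecaster judged C1 a better site of attack than the carbon of a simple alkyl bromide. Bromide was thought to be a good leaving group. The forecaster expected the surrounding medium to ease the separation of charge toward the ion pair, and it reasoned that bringing two molecules together would add an entropic cost. The forecaster concluded that a moderate nucleophile, an activated primary carbon and a dissolved ion pair would fix the barrier. The forecaster reasoned that charge would have to build up on the way to the ionic product, which would push the structure toward the product side. The alkyne should also let bromide depart with comparatively little advance of the incoming bond. The forecaster pictured C1-Br8 as clearly stretched and N7-C1 as still longer than the finished single bond. It concluded that both bonds would be about equally advanced in fractional terms, at a central transition state.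

The calculation locates a saddle point with a single imaginary frequency of 384i cm-1, and the path runs in one stage. The three reacting atoms frame an angle N7-C1-Br8 of 165° at the transition state. Of the stretching of the two forming and breaking bonds in the imaginary mode, N7-C1 makes up 51%. The lengths come next, beginning with the bond to bromine. Partner B enters with C1-Br8 at 2.00 Å at the reactant end of the path, and the saddle point has C1-Br8 at 2.51 Å at the transition state. The forecast of 2.45 Å for C1-Br8 was 0.06 Å too short, which counts as a hit. The new bond to the ring nitrogen is the other length to read. The optimised saddle point holds N7-C1 at 2.23 Å. The forecast of 2.05 Å for N7-C1 was 0.18 Å too short. Next comes N7-C1 at 1.49 Å at the product end of the path.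

Charges are IAO charges and bond orders are Wiberg bond orders in the IAO basis, at B3LYP-D3(BJ)/ma-def2-SVP (with p functions on hydrogen). Where does the charge go? N7 carries -0.32 e on N7 at the reactant end of the path and -0.18 e on N7 at the transition state. C1 carries -0.27 e on C1 at the reactant end of the path and -0.12 e on C1 at the transition state. For Br8 the pair is -0.10 e on Br8 at the reactant end of the path and -0.59 e on Br8 at the transition state. Counted by molecule, partner A has given up 0.26 e of charge at the transition state, and partner B has taken up 0.26 e of charge at the transition state. The saddle point also has an N7-C1 bond order of 0.28 at the transition state and a C1-Br8 bond order of 0.45. N7-C1 has made 29% of its change in bond order, and C1-Br8 has made 52% of its change in bond order. By this measure the two bonds are less equally advanced than forecast, with C1-Br8 ahead. On average the two forming and breaking bonds stand at 41% of their change in bond order. The blind forecast that the transition state would be central holds: the saddle point is central.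

What remains is the cost of reaching this structure. For the energies, what follows is free energy (low modes after Grimme, 1 atm) at ωB97M-V/def2-TZVP on geometries from B3LYP-D3(BJ)/ma-def2-SVP (with p functions on hydrogen) in a conductor-like polarizable continuum model of acetonitrile wherever nothing else is named, with each barrier counted from the separated molecules; the geometries were optimised in that medium too. The two partners pay for this geometry unequally: the electronic distortion energy of partner B at B3LYP-D3(BJ)/ma-def2-SVP (with p functions on hydrogen) in a conductor-like polarizable continuum model of acetonitrile, 17.1 kcal/mol, is larger than that of partner A, 0.4 kcal/mol. Between the distorted partners the calculation has an electronic interaction energy of -9.3 kcal/mol between the two distorted partners at the transition state at B3LYP-D3(BJ)/ma-def2-SVP (with p functions on hydrogen) in a conductor-like polarizable continuum model of acetonitrile. The 0.4 kcal/mol of electronic energy to distort partner A, the 17.1 kcal/mol of electronic energy to distort partner B and the electronic interaction energy of -9.3 kcal/mol between them add up to the barrier of 8.2 kcal/mol in electronic energy above the separated molecules at B3LYP-D3(BJ)/ma-def2-SVP (with p functions on hydrogen) in a conductor-like polarizable continuum model of acetonitrile. For the overall step there is a reaction energy of -5.7 kcal/mol in free energy (low modes after Grimme, 1 atm) between the separate, relaxed molecules of the two sides at ωB97M-V/def2-TZVP//B3LYP-D3(BJ)/ma-def2-SVP (with p functions on hydrogen) in a conductor-like polarizable continuum model of acetonitrile. The climb to the saddle point comes out as a barrier of 28.9 kcal/mol in free energy (low modes after Grimme, 1 atm) above the separated molecules at ωB97M-V/def2-TZVP//B3LYP-D3(BJ)/ma-def2-SVP (with p functions on hydrogen) in a conductor-like polarizable continuum model of acetonitrile. The blind forecast of 22.0 kcal/mol for the barrier in free energy (low modes after Grimme, 1 atm) above the separated molecules at ωB97M-V/def2-TZVP//B3LYP-D3(BJ)/ma-def2-SVP (with p functions on hydrogen) in a conductor-like polarizable continuum model of acetonitrile was 6.9 kcal/mol too low.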